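The bonds to make and break can be read from the labels in `C[C:6]#[N+:7][CH-:4]/[C:8](C(F)F)=[N:3]/C>>C[c:6]1[n:7][cH:4][c:8](C(F)F)[n:3]1C`. As drawn, from left to right, this step is a ring closure of a C-imidoyl nitrile ylide to an imidazole. One bond is made, C6-N3, and no bond breaks outright; everything else is a reshuffling of bond orders along the chain. It helps to walk that chain the way a chemist draws it. C6 carries a methyl group and is triple-bonded to N7. N7 carries the formal positive charge and has a single bond to C4. C4 carries one hydrogen and the formal negative charge, and a single bond joins it to C8. C8 carries the difluoromethyl group and is double-bonded to N3, and N3 carries a methyl group. That gives an open chain of five heavy atoms, running C6, N7, C4, C8, N3, and its two ends are the pair that has to be joined. The step is an isomerisation: one molecule goes in, one comes out, and no hydrogen changes its atom. Closing C6-N3 gives a five-membered ring. In the Kekulé drawing of that ring, C4-C8 rises to a double bond, C6-N7 drops to a double bond and C8-N3 drops to a single bond. Both formal charges are gone, and N3 now bears C6, C8 and its methyl group. Electronic energies in the gas phase, barriers from the reactant at its lowest located minimum; both levels on geometries from B3LYP-D3(BJ)/def2-SVP. -1.5 kcal/mol: by so much this step's barrier moves from M06-2X/def2-TZVP, 2.2 kcal/mol, to ωB97M-V/def2-TZVP, 0.7 kcal/mol. For that change the class's median is -1.4 kcal/mol over 43 steps computed alike; eight of ten lie between -1.8 kcal/mol and +0.9 kcal/mol; this step lies inside that span. A next step of this class computed alike: its barrier at M06-2X/def2-TZVP plus the class's median, give or take 2.3 kcal/mol, is what to expect at ωB97M-V/def2-TZVP: it held in eight of ten or more of these steps. This step's own sum, 0.8 kcal/mol, misses its barrier at ωB97M-V/def2-TZVP by 0.1 kcal/mol: within the allowance; taken as it is, the barrier at M06-2X/def2-TZVP misses that at ωB97M-V/def2-TZVP by 1.5 kcal/mol; this step is one of the 43 steps counted.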